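Start with what you can read off the drawing. In `CO/[CH:4]=[CH:6]/[CH2:8][B:1](F)F` a methoxy group sits on C4, a hydrogen sits on C6, and C8 is a methylene carbon that carries B1. What does B1 bear? It has two fluorine atoms and C8, three bonds in all, and no atom in the molecule carries a formal charge. The three carbons C4, C6 and C8 form a chain, with a double bond between C4 and C6 and a single bond between C6 and C8. The methoxy oxygen and C8 are drawn trans across that double bond. One end of the chain therefore bears oxygen and the other bears boron. The whole step as drawn is `CO/[CH:4]=[CH:6]/[CH2:8][B:1](F)F>>CO[C@@H:4]([CH:6]=[CH2:8])[B:1](F)F`. The step drawn here, read from left to right, is a 1,3-borotropic shift of an allylboron compound.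

Which bonds change? B1-C4 forms and B1-C8 breaks, so the boron atom leaves one end of the chain and stands on the other. C8-C6 rises to a double bond, and C6-C4 drops to a single bond. The carbon-oxygen bond at C4 and the two boron-fluorine bonds stay as drawn.

What is new in `[CH2:8]=[CH:6][C@H:4](OC)[B:1](F)F`? C4 now bears four different groups: the methoxy group, a hydrogen, B1 and C6. It is a stereocentre as drawn, and C6 and C8 make up a terminal vinyl group on it.

Barriers from the reactant at its lowest located minimum, in electronic energy, in the gas phase, on geometries optimised at B3LYP-D3(BJ)/def2-SVP. This step's barrier reads 41.0 kcal/mol at B3LYP/def2-SVP and 40.3 kcal/mol at B3LYP-D3(BJ)/def2-SVP, a move by -0.7 kcal/mol. That move has a median of -2.2 kcal/mol in its class (131 steps computed alike) and runs from -3.0 kcal/mol to -1.4 kcal/mol in eight of ten: this step lies over the upper end of that span. The barrier at B3LYP/def2-SVP with the class's median added came within 0.8 kcal/mol of the barrier at B3LYP-D3(BJ)/def2-SVP in eight of ten or more of these steps: allow for as much on a next step of the class. This step's own sum, 38.8 kcal/mol, misses its barrier at B3LYP-D3(BJ)/def2-SVP by 1.5 kcal/mol: more than the allowance; with nothing added the two barriers lie 0.7 kcal/mol apart; this step is one of the 131 steps counted.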